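Study notes on one step: `COC(=O)c1cc[c:8]([O:7]/[C:9](C)=[N:6]/C)cc1>>COC(=O)c1cc[c:8]([N:6](C)[C:9](C)=[O:7])cc1`. C8-N6 has to form and C8-O7 has to break, and those two bonds are what this step is about. The step drawn here, read from left to right, is a Chapman rearrangement.

Reading the left side atom by atom: the reactant is `C/[N:6]=[C:9](\C)[O:7][c:8]1ccc(C(=O)OC)cc1`. C8 is the ring carbon across from the ester group, and it carries O7. O7 links C8 to C9. C9 carries a methyl group and a double bond to N6, and N6 carries the other methyl group. Along that chain, N6 sits three bonds away from C8.

Now the right side, the product `COC(=O)c1cc[c:8]([N:6](C)[C:9](C)=[O:7])cc1`. C8 carries N6, N6 still carries its methyl group and C9, and C9 still carries its methyl group, with O7 now as a carbonyl oxygen. The ring carbon has swapped O7 for N6. In the same step, O7-C9 rises to a double bond and C9-N6 drops to a single bond. C9 is bonded to both O7 and N6 on both sides of the drawing. The ester group and the rest of the ring are drawn alike on both sides, so the atoms to watch are C8, O7, C9 and N6.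

Conventions for these notes: energies are given in electronic energy at B3LYP-D3(BJ)/def2-SVP in the gas phase, unless something else is named, and a barrier is counted from the minimum at the reactant end of the path. Also, the bond orders are of Wiberg's kind, in the IAO basis.

Where does the transition state lie? The transition state lies at 43% of the stretch of the path in which the bonds change. Judged by how far the bond changes have come, the transition state is central. The path has a single stage.

At the saddle point, C8-N6 and C8-O7 are the bonds to look at: 43% into the stretch of the path in which the bonds change, the electronic energy at B3LYP-D3(BJ)/def2-SVP in the gas phase stands at 37.4 kcal/mol above the minimum at the reactant end of the path; C8-N6 is 1.78 Å long (bond order 0.54), C8-O7 is 1.65 Å long (0.63).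

And how high is the climb to it? The calculation gives a barrier in electronic energy above the minimum at the reactant end of the path at B3LYP-D3(BJ)/def2-SVP in the gas phase that comes to 37.4 kcal/mol. Next to it stands a barrier in electronic energy above the minimum at the reactant end of the path at ωB97M-V/def2-TZVP//B3LYP-D3(BJ)/def2-SVP in the gas phase that comes to 37.3 kcal/mol.

C8 is still the atom to keep watching, with N6 and O7 on either side of it. Past the saddle point, what do C8-N6 and C8-O7 look like? 76% into the stretch of the path in which the bonds change, the electronic energy at B3LYP-D3(BJ)/def2-SVP in the gas phase stands at 12.5 kcal/mol above the minimum at the reactant end of the path; C8-N6 is 1.52 Å long (bond order 0.91), C8-O7 is 2.06 Å long (0.12).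

Careful: the point at 76% of that stretch is not the path's end: its energy stands 31.4 kcal/mol above the minimum at the product end of the path. The step as a whole comes with a -18.9 kcal/mol reaction energy in electronic energy between the minima at the two ends of the path at B3LYP-D3(BJ)/def2-SVP in the gas phase.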